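`O=[S:10]1(=O)[CH2:8][CH:3]=[CH:2][CH:4]=[C:9](Cc2ccccc2)[CH2:5]1`

Two bonds have to break, C8-S10 and C5-S10, both at the sulfur, and no two atoms that were apart get joined: what has to be made on the carbon side is new double bonds between atoms already linked. The reaction as drawn: `O=[S:10]1(=O)[CH2:8][CH:3]=[CH:2][CH:4]=[C:9](Cc2ccccc2)[CH2:5]1>>O=[S:10]=O.c1ccc(C[C:9](/[CH:4]=[CH:2]\[CH:3]=[CH2:8])=[CH2:5])cc1`. The step drawn here, read from left to right, is a cheletropic loss of sulfur dioxide from a 2,7-dihydrothiepine 1,1-dioxide to a hexa-1,3,5-triene whose middle double bond is cis along the chain.

The reactant is a seven-membered ring of S10 and six carbons. S10 bears two oxo oxygens and its two ring bonds, one to C8 and one to C5. C8 and C5 are methylene carbons, each with two hydrogens. From C8 the ring runs on through C3, C2, C4 and C9 to C5. C3-C2 and C4-C9 are the double bonds, with the single bond C2-C4 between them, and C3, C2 and C4 bear one hydrogen each. C9 bears a benzyl group, the one substituent on the ring carbons. The two breaking bonds therefore differ one atom out: C8 is attached to C3, a carbon with a hydrogen, and C5 is attached to C9, the carbon with the benzyl group.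

S10 leaves with its two oxygens as sulfur dioxide, and the ring is gone. C8-C3, C2-C4 and C9-C5 each rise to a double bond, while C3-C2 and C4-C9 each drop to a single bond. C8 and C5 are now terminal methylene carbons of an open chain.

Both barriers are electronic energies in the gas phase, counted from the reactant at its lowest located minimum, on geometries from B3LYP-D3(BJ)/def2-SVP. +18.1 kcal/mol: by so much this step's barrier moves from B3LYP-D3(BJ)/def2-SVP, 18.9 kcal/mol, to ωB97M-V/def2-TZVP, 37.0 kcal/mol. The median move among 137 steps of its class computed alike is +16.9 kcal/mol; eight of ten moves range from +16.2 kcal/mol to +17.3 kcal/mol: this step lies over the upper end of that span. For a next step computed alike, put the ωB97M-V/def2-TZVP barrier at the B3LYP-D3(BJ)/def2-SVP barrier plus the class's median, allowance 0.7 kcal/mol: no fewer than eight of ten counted steps lay within the allowance. The bare distance between this step's two barriers is 18.1 kcal/mol; after the median is added the sum, 35.8 kcal/mol, stands 1.2 kcal/mol away, outside the allowance. This step is one of the 137 steps counted.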